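Start with the groups around the labelled atoms in `CC(C)Oc1cc[c:7](-[c:2]2[n:4][o:9][c:3](=O)[o:8]2)cn1>>CC(C)Oc1cc[c:7]([N:4]=[C:2]=[O:8])cn1.O=[C:3]=[O:9]`: C7 is a carbon of a pyridine ring, flanked by two ring carbons that each bear a hydrogen, and it carries a five-membered ring through C2, while an isopropoxy group stands on the pyridine carbon opposite C7, next to the ring nitrogen.

The step drawn here, read from left to right, is a loss of carbon dioxide from a dioxazolone to an isocyanate (the Lossen type).

What does the five-membered ring hold? Go round it from C2 and you meet N4, O9, C3 and O8, and then you are back at C2. C2 bears the pyridine ring at C7, has a double bond to N4 and a single bond to O8. C3 stands between the two ring oxygens, O9 and O8, and it bears a carbonyl oxygen outside the ring, an atom with no label. N4 and O9 are joined by a single bond.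

You have one molecule on the left and two on the right. Which bonds must break? Three of them: C7-C2, N4-O9 and C3-O8. Which bond forms? One, C7-N4. And the two bonds that remain in the oxygen framework? C2-O8 rises to a double bond, and O9-C3 rises to a double bond.

What is new in the isocyanate? C7 now bears N4 in place of C2, and C2 stands between N4 and O8 with a double bond on each side. C3 now belongs to carbon dioxide, double-bonded to O9 and to the unlabelled oxygen.

In this class one molecule passes through the saddle point; level, geometries and harmonic frequencies: B3LYP-D3(BJ)/def2-SVP, gas phase; both barriers count from the reactant at its lowest located minimum. Added here is the change in zero-point energy, the energy that a molecule's vibrations keep even at absolute zero. This reaction's barrier: 41.2 kcal/mol in electronic energy, 38.1 kcal/mol with zero-point energy; the correction is -3.1 kcal/mol. 233 reactions counted for the class: a median correction of -3.2 kcal/mol, four in five between -3.3 kcal/mol and -3.0 kcal/mol. Among these reactions a correction of -3.2 kcal/mol brought the electronic barrier to the one with zero-point energy, within a margin of 0.2 kcal/mol, in at least four cases in five. What the median correction gives here, 38.0 kcal/mol, misses the computed 38.1 kcal/mol by 0.1 kcal/mol: inside the margin.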